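The forecaster saw the drawn structures and the bonds that change, and it saw no number from the calculation. The step as drawn is `C[CH:6](N)[NH:9][C:4](C)(C)[CH2:1]C>>C/[C:6](N)=[NH+:9]\[C-:4](C)C.C[CH3:1]`.

Reading the left side, C6 carries a methyl group, an amino group and H6. N9 bridges C6 to C4, and C4 carries two methyl groups and an ethyl group whose methylene carbon is C1. On the right, one product has a double bond drawn from C6 to N9, with a formal positive charge on N9 and a formal negative charge on C4. The other product is ethane. So two bonds break, C4-C1 and C6-H6, and one forms, C1-H6.

The forecaster reasoned that H6 would move from C6 across the nitrogen bridge to C1 as the ethyl group left. It reasoned that C4 would be left holding the electron pair of the broken bond. The forecaster concluded that the step would be strongly uphill, and that the transition state should look like the products. The forecaster judged the carbon-carbon bond to be strong and H6 to be poorly activated. It expected these two bonds and the charge separation to push the barrier up. It expected a late transition state with C4-C1 stretched past its normal length and C6-H6 lengthened. It guessed a figure for the barrier and a length for each of those two bonds.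

Now the climb itself. Here barriers are counted from the minimum at the reactant end of the path; unless something else is named they are given in electronic energy, in the gas phase, at M06-2X/def2-TZVP//B3LYP-D3(BJ)/def2-SVP. With the saddle point and the minima on both sides kept as optimised at B3LYP-D3(BJ)/def2-SVP, the barrier in electronic energy above the minimum at the reactant end of the path in the gas phase comes to 75.9 kcal/mol at B3LYP-D3(BJ)/def2-SVP, 85.1 kcal/mol at ωB97M-V/def2-TZVP and 84.4 kcal/mol at M06-2X/def2-TZVP. The blind forecast of 75.0 kcal/mol for the barrier in electronic energy above the minimum at the reactant end of the path at M06-2X/def2-TZVP//B3LYP-D3(BJ)/def2-SVP in the gas phase came out 9.4 kcal/mol too low. The step as a whole carries a reaction energy of 51.7 kcal/mol in electronic energy between the minima at the two ends of the path at M06-2X/def2-TZVP//B3LYP-D3(BJ)/def2-SVP in the gas phase.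

Next comes the geometry, starting with the carbon-carbon bond that has to go. The optimised structures along the path have C4-C1 measuring 1.56 Å at the reactant end of the path and C4-C1 measuring 2.56 Å at the transition state. On that stretch, the forecast of 2.25 Å for C4-C1 came out 0.31 Å too short. The hydrogen starts out on C6, and the path has C6-H6 measuring 1.10 Å at the reactant end of the path and C6-H6 measuring 1.39 Å at the transition state. The forecast of 1.45 Å for C6-H6 came out 0.06 Å too long, which counts as a hit. On the receiving side, the path carries C1-H6 measuring 1.44 Å and C1-H6 measuring 1.10 Å at the product end of the path.

To see how far each bond has come, a word on the measures: charges are IAO charges and bond orders are Wiberg bond orders in the IAO basis, at B3LYP-D3(BJ)/def2-SVP. Along the path C6-H6 and C1-H6 change together, and along the path the bonds change in one stage. The saddle point shows C4-C1 with a bond order of 0.28 at the transition state, C6-H6 with a bond order of 0.47 and C1-H6 with a bond order of 0.46. Beside them stands C4-N9 with a bond order of 1.34. The receiving carbon has C1 with a charge of -0.24 e at the reactant end of the path and C1 with a charge of -0.42 e at the transition state. The moving hydrogen has H6 with a charge of 0.12 e at the reactant end of the path and H6 with a charge of 0.12 e at the transition state.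

Turning to the progress of each bond, C4-C1 has made 71% of its change in bond order. In the transfer of the hydrogen, C6-H6 has made 49% of its change in bond order, and C1-H6 has made 49% of its change in bond order. The three forming and breaking bonds have made 56% of their change in bond order on average, with a synchronicity of 0.87 at the transition state. The blind forecast that the transition state would be late does not hold: the transition state is central.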